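Put a 2-thienyl group on one end of an alkyne: what happens to the two new bonds when that alkyne adds across a chlorinated ring?

Both reactions start from the same ring, `O=c1o[cH:2][cH:8][cH:4][c:1]1Cl`, six atoms with one ring oxygen, a carbonyl carbon and chlorine on C1. The thienyl partner is `c1csc([C:6]#[CH:7])c1` and the plain partner is `[CH:6]#[CH:7]`. With the thienyl alkyne the reaction is drawn `O=c1o[cH:2][cH:8][cH:4][c:1]1Cl.c1csc([C:6]#[CH:7])c1>>O=C1O[C@@H:2]2[CH:8]=[CH:4][C@@:1]1(Cl)[C:6](c1cccs1)=[CH:7]2`. C1 joins C6 and C2 joins C7, so two bonds form, C1-C6 and C2-C7. The group sits on C6, an atom that gains a bond, and it is the one thing that differs: hydrogen in one member, 2-thienyl in the other.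

Three things are open. How high is the barrier in each member? What does the bond at C6 look like at each transition state? How evenly do the two new bonds change?

I start with the energy. What follows is electronic energy at ωB97M-V/def2-TZVP on geometries from B3LYP-D3(BJ)/def2-SVP in the gas phase wherever nothing else is named, with each barrier counted from the separated molecules. On the barrier, going from the hydrogen member to the 2-thienyl member lowers the barrier in electronic energy above the separated molecules at ωB97M-V/def2-TZVP//B3LYP-D3(BJ)/def2-SVP in the gas phase by 1.1 kcal/mol, from 21.9 kcal/mol to 20.8 kcal/mol. At the geometry's own level, the barrier in electronic energy above the separated molecules at B3LYP-D3(BJ)/def2-SVP in the gas phase for the hydrogen member, 17.9 kcal/mol, is higher than that for the 2-thienyl member, 12.2 kcal/mol.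

Next come the transition states, read bond by bond. By bond order is meant the Wiberg bond order in the IAO basis, at B3LYP-D3(BJ)/def2-SVP. C1-C6 carries the changed group on its C6 end, and I take it up straight away: C1-C6 at the transition state of the hydrogen member, 2.28 Å, is shorter than that bond at the transition state of the 2-thienyl member, 2.83 Å. Then comes C2-C7, at the alkyne carbon that has a hydrogen in both members: C2-C7 at the transition state of the hydrogen member, 2.14 Å, is longer than that bond at the transition state of the 2-thienyl member, 1.94 Å. Reading across the two new bonds of one reaction, C1-C6 at the transition state of the hydrogen member, 2.28 Å, is longer than C2-C7, 2.14 Å. Within the 2-thienyl member, C2-C7 at the transition state of the 2-thienyl member, 1.94 Å, is shorter than C1-C6, 2.83 Å, and C2-C7 is further along than C1-C6 at the transition state of the 2-thienyl member.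

How evenly are the two bonds being made? The synchronicity at the transition state of the hydrogen member, 0.89, is larger than that at the transition state of the 2-thienyl member, 0.41. How far have they come on average? The mean share of their change in bond order that the two forming bonds have made at the transition state of the hydrogen member, 34%, and that at the transition state of the 2-thienyl member, 31%, are about the same. As for the place on the path, the transition state is early in both members.

The step ends at a bridged product, `O=C1O[C@@H]2C=C[C@@]1(Cl)C(c1cccs1)=C2` for the 2-thienyl member. Setting the two ends of the step side by side, the reaction energy in electronic energy between the separate, relaxed molecules of the two sides at ωB97M-V/def2-TZVP//B3LYP-D3(BJ)/def2-SVP in the gas phase for the 2-thienyl member, -36.5 kcal/mol, is higher than that for the hydrogen member, -39.1 kcal/mol.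

Does the barrier go along with the C1-C6 distance at the transition state?

In this pair the lower barrier in electronic energy above the separated molecules at ωB97M-V/def2-TZVP//B3LYP-D3(BJ)/def2-SVP in the gas phase goes with the longer C1-C6 distance at the transition state.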